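What does the transition state of the following step look like, and how high is its barrier? The step as drawn is `[nH]1c(n(-c2cc3N(CC)C(C)(C)NC(c3cc2)=O)c2c1[n:4]ccc2)=O.[CH3:5][Br:3]>>c1(=O)[nH]c2[n+:4]([CH3:5])cccc2n1-c1cc2N(CC)C(NC(=O)c2cc1)(C)C.[Br-:3]`.

In the substrate, N4 is a ring nitrogen bonded to two ring carbons and carrying no hydrogen. One of these neighbours carries a hydrogen; the other is the fused carbon that bears the nitrogen-hydrogen group of the cyclic urea. In the bromomethane, C5 carries three hydrogens and Br3. The N4-C5 bond forms and the C5-Br3 bond breaks; the neutral pair becomes a cation and a bromide anion. As drawn, the step is an SN2 attack on an alkyl halide by the ring nitrogen of a pyridine-type heteroarene.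

From the structures one would expect N4 to attack C5 with its in-plane lone pair and bromide to depart on the opposite side. The forecaster reasoned that only the attraction between the two charged ends and the polarisability of the molecule would stabilise the separating charge. It expected a late transition state with C5-Br3 well stretched and N4-C5 fairly advanced. The forecaster thought that the fused cyclic urea would make N4 somewhat more nucleophilic than in plain pyridine. The forecaster argued that a bromide leaving group and the attraction between the two partners should both lower the barrier.

In the calculation, the reactant shows a C5-Br3 separation of 1.94 Å at the start of the path, and the product shows an N4-C5 separation of 1.47 Å at the end of the path. The optimised saddle point has 1.91 Å for N4-C5 and 2.48 Å for C5-Br3 at the saddle, with an angle N4-C5-Br3 of 178° in the transition structure. The blind forecast of 1.98 Å for N4-C5 in the transition state is 0.07 Å longer than the calculated value. On the breaking bond, the guess of 2.47 Å for C5-Br3 is 0.01 Å shorter than the calculated value.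

GFN2-xTB provided both the charges and the Wiberg bond orders. How far have the two bonds changed at the saddle point? The computed structure has a bond order of 0.38 for N4-C5 in the transition state and a bond order of 0.56 for C5-Br3. Which partner gives electrons? The substrate has given up charge at the transition state, and the bromomethane has taken up charge at the transition state.

How high does the barrier lie? Gas-phase electronic energy is meant, counted from the separate molecules, unless said otherwise. The source of both geometries and energies is the neural network potential OrbMol v2. This step has a 31.0 kcal/mol barrier. The blind guess of 19.0 kcal/mol for the barrier lies 12.0 kcal/mol under the calculated value. The path began from one starting conformer. The potential approximates ωB97M-V with def2-TZVPD.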